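The formyl member is drawn as `COC(=O)C[C:3]#[N+:6][S-:8].O=C[CH:2]=[CH2:7]>>COC(=O)C[C:3]1=[N:6][S:8][CH2:7][C@@H:2]1C=O`, and the methylthio member as `COC(=O)C[C:3]#[N+:6][S-:8].CS[CH:2]=[CH2:7]>>COC(=O)C[C:3]1=[N:6][S:8][CH2:7][C@@H:2]1SC`. Taken from left to right as drawn, the one reaction is a 1,3-dipolar cycloaddition of a nitrile sulfide to an alkene and so is the other.

Both members share one left-hand molecule, `COC(=O)C[C:3]#[N+:6][S-:8]`: C3 is triply bonded to N6, N6 is bonded to S8, with a positive formal charge on N6 and a negative one on S8, and C3 carries a methylene carbon that bears the methyl ester group. The second molecule on each left-hand side is an alkene, `[CH2:7]=[CH:2]C=O` in the formyl member and `[CH2:7]=[CH:2]SC` in the methylthio member, with a double bond from C2 to the terminal methylene carbon C7. Each right-hand side is one molecule with a five-membered ring, `COC(=O)C[C:3]1=[N:6][S:8][CH2:7][C@@H:2]1C=O` and `COC(=O)C[C:3]1=[N:6][S:8][CH2:7][C@@H:2]1SC`. In both reactions the right-hand side has two bonds that the left-hand side lacks, C3-C2 and S8-C7. C2-C7 drops to a single bond, C3-N6 stands as a double bond, and the two formal charges are gone. The one group that is changed is the substituent on C2: a formyl group in the formyl member, a methylthio group in the methylthio member. On each side it stands directly on C2, an atom whose bonds change, and on the right-hand side C2 is a ring atom between C3 and C7.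

Lower means further towards the negative; at 1.0 kcal/mol or less apart, two reaction energies are too close to call; only the level changes; the reaction energies stay electronic and in the gas phase; a reaction energy is, for both members, the difference between the separate, relaxed molecules of the two sides, left-hand side subtracted from right-hand side; at neither level is a structure relaxed again: reactants and products stand as optimised at B3LYP-D3(BJ)/def2-SVP. For the reaction energy at M06-2X/def2-TZVP the calculation returns -45.9 kcal/mol for the formyl member and -48.8 kcal/mol for the methylthio member: a difference of 2.9 kcal/mol, and the methylthio member lies lower. The formyl member's reaction energy at ωB97M-V/def2-TZVP amounts to -51.7 kcal/mol, the methylthio member's to -54.7 kcal/mol, so that the methylthio member lies 3.0 kcal/mol lower. The difference, the methylthio member's reaction energy less the formyl member's, is itself a reaction energy: that of a formal exchange, the methylthio member's reaction run forwards and the formyl member's run backwards. As the level changes, the formyl member's reaction energy shifts by -5.8 kcal/mol, the methylthio member's by -5.9 kcal/mol; the difference reads -2.9 kcal/mol at M06-2X/def2-TZVP and -3.0 kcal/mol at ωB97M-V/def2-TZVP and so changes by 0.1 kcal/mol. For this class the count runs over 1,131 pairs, which draw on 621 reactions: 0.4 kcal/mol is the median size of a difference's change, 6.0 kcal/mol that of a reaction energy's shift; in eight pairs out of ten the change is 0.8 kcal/mol or less; a lower member is named at M06-2X/def2-TZVP in 890 pairs; at ωB97M-V/def2-TZVP that member stays lower in 823, gives way in none, and the call is too close in 67; this pair was itself counted. If a further pair from the class is to be judged, the difference at ωB97M-V/def2-TZVP can be put equal to the one at M06-2X/def2-TZVP, a rule that is off by 0.8 kcal/mol or less eight times out of ten; the lower member stays the lower in 823 of 890 pairs that can be ranked; one reaction energy alone shifts by 6.0 kcal/mol in the median, at least double the 0.4 kcal/mol of a difference; the 0.8 kcal/mol reflects how the differences scatter, not how accurate either level is. In this pair the difference changes by 0.1 kcal/mol, within the rule's 0.8 kcal/mol; the ranking is the same both times: the methylthio member lies lower at M06-2X/def2-TZVP and at ωB97M-V/def2-TZVP.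

How often such an estimate holds was counted on some computed cases of the class; for further cases it may hold less often.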